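Which bonds have to be made and which broken in `CC(C)C[C:1](=O)[O:8]/[CH:7]=[CH:4]\[CH:6]=[N:5]\C>>CC(C)C[C:1](=O)[N:5](C)/[CH:6]=[CH:4]\[CH:7]=[O:8]`?

As drawn, from left to right, this step is a 1,5-shift of an acyl group from oxygen to nitrogen.

N5-C1 is the new bond on the product side, and O8-C1 is the bond that is gone from it. Each joins the acyl carbon C1 to one end of a chain of five atoms: O8, C7, C4, C6, N5.

What is the molecule on the left? It is an open chain with no ring. C1 is a carbonyl carbon that bears an isobutyl group. One end of the chain is an enol ester, in which O8 joins C1 to the alkene carbon C7. The other end is an imine: N5 is double-bonded to C6 and carries a methyl group.

What is the molecule on the right? It too is an open chain. N5 holds C1, C6 and its methyl group, and this end of the chain is a tertiary amide. The other end is an aldehyde, with O8 as the carbonyl oxygen on C7.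

What becomes of the bonds between the two ends? N5-C6 drops to a single bond and C6-C4 rises to a double bond. C4-C7 drops to a single bond and C7-O8 rises to a double bond.

The class is one in which one molecule becomes another; both reaction energies are taken between the reactant and the product, each at its lowest located minimum, the reactant side's energy being taken off the product side's; the geometries, the harmonic frequencies and the energies all come from one level, B3LYP-D3(BJ)/def2-SVP in the gas phase.

The correction of this step is +0.9 kcal/mol: its reaction energy is -7.9 kcal/mol in electronic energy and -7.0 kcal/mol with zero-point energy.

Zero-point energy is what vibrations hold even at absolute zero; no molecule is gained or lost here, so the correction reflects stiffer or softer vibrations, not more or fewer of them.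

Whatever the class, over 14,077 computed steps in which one molecule becomes another, the largest with 26 non-hydrogen atoms, the middle one of the corrections is 0.0 kcal/mol; four in five stay between -0.9 kcal/mol and +1.8 kcal/mol; without a class to go by, the estimate is the electronic reaction energy itself, give or take 1.8 kcal/mol.

For the 156 steps counted in this class alone the correction has a median of +0.8 kcal/mol and spans +0.3 kcal/mol to +1.3 kcal/mol in four cases of five; the step told here stands inside that range.

On a further step of the class the estimate of the reaction energy with zero-point energy is its electronic reaction energy plus 0.8 kcal/mol, give or take 0.5 kcal/mol, that range's farthest reach from its median; what the margin covers is the correction's spread, not the error of a reaction energy.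

Here the rule by the count of molecules leaves -7.9 kcal/mol as it stands, and the calculation gives -7.0 kcal/mol: a gap of 0.9 kcal/mol, inside that rule's margin of 1.8 kcal/mol.

The class's rule, worked likewise: -7.9 kcal/mol plus 0.8 kcal/mol gives -7.1 kcal/mol, 0.1 kcal/mol from the computed -7.0 kcal/mol, inside the class's margin of 0.5 kcal/mol; of the two the class's rule lands nearer.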